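What has to happen to the bonds when this ketene meets this alkyne?

Start from the labels in `C[C:3](C)=[C:8]=O.C[C:4]#[C:5]Br>>C[C:3]1(C)[C:8](=O)[C:5](Br)=[C:4]1C`: the bonds to make are C3-C4 and C8-C5. As drawn, from left to right, this step is a [2+2] cycloaddition of a ketene with an alkyne to a cyclobutenone.

The ketene `C[C:3](C)=[C:8]=O` carries two methyl groups on C3, and C8 is bonded to C3 and to the oxygen by double bonds. The alkyne `C[C:4]#[C:5]Br` has a methyl group on C4 and a bromine atom on C5, with a triple bond between those two carbons. C3-C8 drops to a single bond, and C5-C4, triple in the alkyne, is a double bond in the product. The four carbons C3, C8, C5 and C4 form the ring of that product, `CC1=C(Br)C(=O)C1(C)C`.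

A solvent model enters by single points alone, on the geometries optimised in the gas phase; all barriers rest on electronic energies from B3LYP-D3(BJ)/def2-SVP; every barrier is taken from the separated molecules. The barrier of this step is 19.3 kcal/mol in the gas phase, 16.8 kcal/mol in a conductor-like polarizable continuum model of acetonitrile, and the shift is -2.5 kcal/mol. In the class as counted, 80 steps, the median shift of the barrier is -1.7 kcal/mol; eight of ten lie between -3.2 kcal/mol and -0.4 kcal/mol; this step, itself counted, lies within that span. Turning to a further step of this class, to get the barrier in the conductor-like model of acetonitrile, take 1.7 kcal/mol off the one in the gas phase, plus or minus 1.5 kcal/mol (so far does the span reach from its median); that margin is on the change of medium alone; at 1.5 kcal/mol the margin is over half of the median's 1.7 kcal/mol: the rule says which way the barrier shifts rather than how far. On the present step 19.3 kcal/mol less 1.7 kcal/mol comes out at 17.6 kcal/mol; computed in the conductor-like model of acetonitrile, the barrier is 16.8 kcal/mol, a distance of 0.8 kcal/mol, inside the margin; the barrier in the gas phase, left as it is, lies 2.5 kcal/mol from the value computed in the conductor-like model of acetonitrile.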